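I start with what is drawn: `C[C:9]([CH:6]=[CH2:2])=[CH2:3].COC(=O)C[CH:1]=[O:4]>>COC(=O)C[C@H:1]1[CH2:3][C:9](C)=[CH:6][CH2:2][O:4]1`. C9 carries a methyl group and stands between C3 and C6. C2 and C3 are the two methylene ends of the diene. C1 is the aldehyde carbon, double-bonded to O4, and one methylene links it to the ester group.

As drawn, from left to right, this step is a hetero-Diels-Alder reaction of a diene with a heterodienophile.

Two bonds form: C3-C1 and C2-O4. C1-O4 drops to a single bond. C3-C9 drops to a single bond. C6-C2 drops to a single bond. C9-C6 rises to a double bond. In the product a ring of six atoms holds O4, and C1 still carries the ester side chain. The transition state is exo, and its reacting atoms form a ring of six atoms.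

How high is the barrier? The forecaster reasoned that the carbon-oxygen pi bond would be a poorer partner than a carbon-carbon one. It reasoned that the forming carbon-oxygen bond would be weaker than a carbon-carbon bond. It expected a barrier noticeably above that of an all-carbon case.

And the energy of the whole step? The forecaster judged that three pi bonds would give way to two sigma bonds and one pi bond. It expected a downhill step. It thought the loss of the strong carbonyl pi bond would moderate the gain. It expected that gain to be smaller than in an all-carbon case.

I need an energy now, and I fix its terms. Unless something else is named, barriers are counted from the separated molecules and given in electronic energy, in the gas phase, at ωB97M-V/def2-TZVP//B3LYP-D3(BJ)/def2-SVP. The calculation puts the climb at a barrier that comes to 23.3 kcal/mol above the separated molecules, in electronic energy at ωB97M-V/def2-TZVP//B3LYP-D3(BJ)/def2-SVP in the gas phase. The blind forecast of 26.0 kcal/mol for the barrier in electronic energy above the separated molecules at ωB97M-V/def2-TZVP//B3LYP-D3(BJ)/def2-SVP in the gas phase was 2.7 kcal/mol too high.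

Now I change the kind of energy, one term at a time. Zero-point energy is the vibrational energy a molecule keeps even in its lowest vibrational state. With it I have a barrier that comes to 25.4 kcal/mol above the separated molecules, in electronic energy with zero-point energy at ωB97M-V/def2-TZVP//B3LYP-D3(BJ)/def2-SVP in the gas phase. Next comes enthalpy, with a barrier that comes to 24.4 kcal/mol above the separated molecules, in enthalpy at ωB97M-V/def2-TZVP//B3LYP-D3(BJ)/def2-SVP in the gas phase. For free energy I write down a barrier that comes to 38.9 kcal/mol above the separated molecules, in free energy (harmonic, 1 atm) at ωB97M-V/def2-TZVP//B3LYP-D3(BJ)/def2-SVP in the gas phase. Then the low modes get their own treatment, and I note a barrier that comes to 39.4 kcal/mol above the separated molecules, in free energy (low modes after Grimme, 1 atm) at ωB97M-V/def2-TZVP//B3LYP-D3(BJ)/def2-SVP in the gas phase. I switch the standard state and get a barrier that comes to 37.0 kcal/mol above the separated molecules, in free energy (harmonic, 1 M) at ωB97M-V/def2-TZVP//B3LYP-D3(BJ)/def2-SVP in the gas phase. With the low modes treated again, I arrive at a barrier that comes to 37.5 kcal/mol above the separated molecules, in free energy (low modes after Grimme, 1 M) at ωB97M-V/def2-TZVP//B3LYP-D3(BJ)/def2-SVP in the gas phase.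

Now the same geometries at other levels. The barrier in electronic energy above the separated molecules in the gas phase, always with the saddle point and the minima on both sides as optimised at B3LYP-D3(BJ)/def2-SVP, comes to 16.5 kcal/mol at B3LYP-D3(BJ)/def2-SVP, 16.0 kcal/mol at B3LYP-D3(BJ)/6-31G(d), 19.5 kcal/mol at M06-2X/6-31G(d) and 23.3 kcal/mol at ωB97M-V/def2-TZVP. I hold two of these against the geometry's own level. With B3LYP-D3(BJ)/def2-SVP as the reference, B3LYP-D3(BJ)/6-31G(d)//B3LYP-D3(BJ)/def2-SVP moves the barrier, counted from the separated molecules, by no more than 0.5 kcal/mol, in electronic energy in the gas phase: the two values count as about the same. Same reference again for the next one. With B3LYP-D3(BJ)/def2-SVP as the reference, M06-2X/6-31G(d)//B3LYP-D3(BJ)/def2-SVP gives a barrier, counted from the separated molecules, that is 3.0 kcal/mol higher, in electronic energy in the gas phase.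

Where does the step lead? The step ends with a reaction energy that comes to -28.3 kcal/mol between the separate, relaxed molecules of the two sides, in electronic energy at ωB97M-V/def2-TZVP//B3LYP-D3(BJ)/def2-SVP in the gas phase. On the energy of the whole step, the blind forecast of -17.0 kcal/mol for the reaction energy in electronic energy between the separate, relaxed molecules of the two sides at ωB97M-V/def2-TZVP//B3LYP-D3(BJ)/def2-SVP in the gas phase was 11.3 kcal/mol too high. The path has a reaction energy that comes to -27.1 kcal/mol between the minima at the two ends of the path, in electronic energy at ωB97M-V/def2-TZVP//B3LYP-D3(BJ)/def2-SVP in the gas phase. The geometry's own level has a reaction energy that comes to -25.8 kcal/mol between the minima at the two ends of the path, in electronic energy at B3LYP-D3(BJ)/def2-SVP in the gas phase.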